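Which bonds change in `CC(C)O[C:3]1=[C:7](C(F)(F)F)[CH2:8][N:4]=[N:1][CH2:9]1>>CC(C)O[C:3]([C:7](C(F)(F)F)=[CH2:8])=[CH2:9].[N:4]#[N:1]`, and where does the barrier of this step stand in its class? As drawn, from left to right, this step is a retro-Diels-Alder loss of dinitrogen from a 3,6-dihydropyridazine to a diene. The bonds to break are C8-N4 and C9-N1, and no bond forms between atoms that start apart. The reactant is a six-membered ring of four carbons and two nitrogens, read round as C3, C7, C8, N4, N1, C9. A double bond joins N1 and N4, and each nitrogen holds one methylene carbon, N4 holding C8 and N1 holding C9. The ring's carbon-carbon double bond lies between C3 and C7. C3 bears the isopropoxy group through its oxygen, and C7 bears the trifluoromethyl group. N1 and N4 end up as dinitrogen, where N1-N4 rises to a triple bond. C3-C7 drops to a single bond, while C8-C7 and C3-C9 each rise to a double bond. The organic product is an open chain of four carbons with a methylene end at C8 and another at C9. Nothing was optimised in a solvent model: the gas-phase geometries are kept, and the energy in such a model is computed on them as they are; a barrier is counted from the reactant at its lowest located minimum; one level serves throughout, B3LYP-D3(BJ)/def2-SVP, and the energies are electronic. This step's barrier stands at 10.4 kcal/mol in the gas phase and at 12.1 kcal/mol in a conductor-like polarizable continuum model of acetonitrile: the change of medium shifts the barrier by +1.7 kcal/mol. Across the 345 steps counted in this class, eight of ten shifts lie from +0.8 kcal/mol to +2.3 kcal/mol, around a median of +1.9 kcal/mol; this step, itself counted, lies within that span. For a further step that belongs to this class, the barrier in the conductor-like model of acetonitrile is estimated as the one in the gas phase plus 1.9 kcal/mol; that estimate has a margin of 1.1 kcal/mol, the span's greatest distance from the median; no error of a continuum model is in that margin, only the spread of the shift; more than half of the median shift is margin here (1.1 kcal/mol of 1.9 kcal/mol): the direction carries to a further step, the size much less so. Taking this step as the case, 10.4 kcal/mol plus 1.9 kcal/mol is 12.3 kcal/mol, while the conductor-like model of acetonitrile gives 12.1 kcal/mol; the two lie 0.2 kcal/mol apart, inside the margin; with nothing added the gap would be 1.7 kcal/mol.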